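`Fc1cc(F)cc([C:6]#[N+:5][CH2-:9])c1.C1CC[C:8](=[O:7])C1`

One position varies here, the group on C6, and four groups are tried on it: 3,5-difluorophenyl in `[CH2-][N+]#Cc1cc(F)cc(F)c1`, 4-bromophenyl in `[CH2-][N+]#Cc1ccc(Br)cc1`, 2-fluorophenyl in `[CH2-][N+]#Cc1ccccc1F` and pentafluorophenyl in `[CH2-][N+]#Cc1c(F)c(F)c(F)c(F)c1F`. The other partner is the same each time, the ketone `O=C1CCCC1`. Before anything is claimed about these groups, what do the four reactions have in common? The reaction of the 3,5-difluorophenyl member, as drawn, is `Fc1cc(F)cc([C:6]#[N+:5][CH2-:9])c1.C1CC[C:8](=[O:7])C1>>Fc1cc(F)cc([C:6]2=[N:5][CH2:9][O:7][C:8]23CCCC3)c1`.

Two bonds form in the same step, C6-C8 and C9-O7. C6 is the carbon triply bonded to N5, and it carries the phenyl ring. C9 is the methylene end, drawn with a formal negative charge, next to N5 with its formal positive charge. C8 is the carbonyl carbon of the ketone and O7 its oxygen, and C8-O7 drops to a single bond while C6-N5 drops to a double bond. The product carries a new five-membered ring, and one carbon of that ring also belongs to the cyclopentane ring of the ketone.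

What differs, and where does it sit? Every group is joined to C6 through a ring carbon. All the halogens stand on that phenyl ring, and none stands on a reacting atom. In the 2-fluorophenyl member one fluorine sits on a neighbour of the attachment carbon. The pentafluorophenyl member has fluorine on both neighbours and on the other three ring positions. In the 3,5-difluorophenyl member neither fluorine sits on a neighbour of the attachment carbon, and in the 4-bromophenyl member the bromine stands on the ring carbon opposite it. That makes two pairs: the 2-fluorophenyl and pentafluorophenyl members have a halogen beside the attachment carbon, the 3,5-difluorophenyl and 4-bromophenyl members have none there.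

Does either the place or the number of the halogens show up in the barrier? Nothing can be said until the barriers stand on one scale. The setting, unless another is named: electronic energy, ωB97M-V/def2-TZVP//B3LYP-D3(BJ)/def2-SVP, the gas phase, with a barrier measured from the separated molecules. The four stand in rising order of the barrier in electronic energy above the separated molecules at ωB97M-V/def2-TZVP//B3LYP-D3(BJ)/def2-SVP in the gas phase: the 3,5-difluorophenyl member, 6.4 kcal/mol, and the pentafluorophenyl member, 6.5 kcal/mol, and the 4-bromophenyl member, 6.6 kcal/mol, and the 2-fluorophenyl member, 6.9 kcal/mol, about the same. The calculation leaves a range of 0.5 kcal/mol between the lowest and the highest value of the barrier in electronic energy above the separated molecules at ωB97M-V/def2-TZVP//B3LYP-D3(BJ)/def2-SVP in the gas phase in the series.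

Can any other quantity be seen changing from member to member? The reaction energy is the plainest to ask about, one member at a time. In the pair with no halogen beside the attachment carbon, the calculation finds a reaction energy for the 3,5-difluorophenyl member of -58.3 kcal/mol in electronic energy between the separate, relaxed molecules of the two sides at ωB97M-V/def2-TZVP//B3LYP-D3(BJ)/def2-SVP in the gas phase. The same pair also holds a reaction energy for the 4-bromophenyl member of -57.8 kcal/mol in electronic energy between the separate, relaxed molecules of the two sides at ωB97M-V/def2-TZVP//B3LYP-D3(BJ)/def2-SVP in the gas phase. Turning to a fluorine in that place, there is a reaction energy for the 2-fluorophenyl member of -56.9 kcal/mol in electronic energy between the separate, relaxed molecules of the two sides at ωB97M-V/def2-TZVP//B3LYP-D3(BJ)/def2-SVP in the gas phase. Beside it stands a reaction energy for the pentafluorophenyl member of -56.1 kcal/mol in electronic energy between the separate, relaxed molecules of the two sides at ωB97M-V/def2-TZVP//B3LYP-D3(BJ)/def2-SVP in the gas phase.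

Those values belong to the two ends of the path. What of the transition state itself? Here one has to know how far each new bond has come, and that calls for a definition. Bond orders are Wiberg bond orders in the IAO basis, at B3LYP-D3(BJ)/def2-SVP. The transition state is early in all four members. How far, in numbers? On average the two forming bonds stand at 30% of their change in bond order at the transition state of the 3,5-difluorophenyl member, and on average the two forming bonds stand at 30% of their change in bond order at the transition state of the 4-bromophenyl member. Among the members with fluorine beside the attachment carbon, on average the two forming bonds stand at 30% of their change in bond order at the transition state of the 2-fluorophenyl member, and on average the two forming bonds stand at 29% of their change in bond order at the transition state of the pentafluorophenyl member.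

An average can hide a difference between two bonds, so the distances have to be looked at as well. The optimised structures have 2.15 Å for C6-C8 and 2.23 Å for C9-O7 at the transition state of the 3,5-difluorophenyl member, along with 2.17 Å for C6-C8 and 2.22 Å for C9-O7 at the transition state of the 4-bromophenyl member. The other two have 2.12 Å for C6-C8 and 2.27 Å for C9-O7 at the transition state of the 2-fluorophenyl member and 2.15 Å for C6-C8 and 2.24 Å for C9-O7 at the transition state of the pentafluorophenyl member. Which of the two new bonds has come further? At the transition state of the 2-fluorophenyl member, C6-C8 is further along than C9-O7, and C6-C8 is further along than C9-O7 at the transition state of the 4-bromophenyl member.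

One measure remains to be asked for: how evenly do the two bonds change? The calculation assigns a synchronicity of 0.75 at the transition state of the 3,5-difluorophenyl member, and beside it a synchronicity of 0.75 at the transition state of the 4-bromophenyl member. The remaining two show a synchronicity of 0.73 at the transition state of the 2-fluorophenyl member and a synchronicity of 0.76 at the transition state of the pentafluorophenyl member.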